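Where between reactant and product does the saddle point of this step lie, and how high is it? The step as drawn is `C[C:1]#[N+:5][N-:2][C:9](c1ccncc1)=[C:4](C)[CH3:3]>>C/[CH:1]=[N:5]/[N:2]=[C:9](/c1ccncc1)[C:4](C)=[CH2:3]`. As drawn, from left to right, this step is a [1,6] shift of hydrogen from a methyl group, cis to the dipole on the far carbon of the vinyl group, to the nitrile carbon of an N-vinyl nitrile imine, giving an azine. This shift is one of two rival steps of this nitrile imine, and this calculation does not show it to beat the other, ring closure to a 4H-pyrazole.

In the reactant, C1 carries a methyl group and a triple bond to N5, which bears the formal positive charge; N2 bears the formal negative charge and is bonded to C9. C9 carries a pyridine ring and a double bond to C4, and C4 carries two methyl groups, one of which is C3. In the product, the former H3 stands on C1, and C3 is a methylene end. The drawing therefore asks for two changes at hydrogen: H3-C1 forms and H3-C3 breaks. Along the chain between those carbons, C3-C4 and C9-N2 rise to double bonds, C4-C9 drops to a single bond, and N5-C1 goes from triple to double. How long are the two bonds to H3 at the saddle point, does one of them run ahead of the other, and does the charge on H3 shift on the way?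

The two ends of the path have H3-C3 measuring 1.11 Å at the reactant end of the path and H3-C1 measuring 1.10 Å at the product end of the path. The optimised saddle point has H3-C1 at 1.41 Å and H3-C3 at 1.32 Å at the transition state. In what comes next, charges are IAO charges and bond orders are Wiberg bond orders in the IAO basis, at B3LYP-D3(BJ)/def2-SVP. H3-C1 stands at 43% of its change in bond order at the transition state, and H3-C3 stands at 45% of its change in bond order. At the transition state, H3-C3 and H3-C1 are about equally far along. The migrating atom appears as H3 with a charge of 0.13 e at the reactant end of the path and as H3 with a charge of 0.12 e at the transition state.

What of the chain? The saddle point shows a bond order of 1.28 for C3-C4 and a bond order of 1.28 for C9-N2. Beside them stand a bond order of 1.41 for C4-C9 and a bond order of 1.98 for N5-C1. Along the path the bonds change in one stage. The saddle point is central, with a synchronicity of 0.98 at the transition state.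

How high is that point? Here, unless something else is named, an energy here is an electronic energy at ωB97M-V/def2-TZVP on geometries from B3LYP-D3(BJ)/def2-SVP in the gas phase and a barrier is counted from the minimum at the reactant end of the path. The calculation gives a barrier of 21.6 kcal/mol at ωB97M-V/def2-TZVP//B3LYP-D3(BJ)/def2-SVP in the gas phase, in electronic energy, above the minimum at the reactant end of the path. Where does the step end? The azine closes the path with a -30.0 kcal/mol reaction energy at ωB97M-V/def2-TZVP//B3LYP-D3(BJ)/def2-SVP in the gas phase, in electronic energy, between the minima at the two ends of the path.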